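On seeing the two molecules, the forecaster pictured a single closing in which the five-membered oxygen ring would lend its four carbons to the alkene. The oxygen atom would be left as a bridge in the product. The forecaster reasoned that the two new bonds would grow unevenly within one transition state. It reasoned that the ester group and the fluorine should polarise the alkene, so that its methylene end would be the site taken up by the ring carbons at the outset. The substituted alkene carbon was expected to bond more slowly. The forecaster thought that the lone pair of the chlorine would push electron density into the ring, and that this should make the chlorine-bearing carbon the more reactive terminus (probably a mistake, since such donation enriches the far terminus instead). From this the forecaster inferred a short contact at the chlorine-bearing carbon and a long contact at the other terminus.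

For the barrier, the forecaster argued that the oxygen ring would be a reluctant partner, since its cyclic stabilisation should be given up on the way to the transition state. It thought that the chlorine would add some cost at the bond next to it, and that the fluorine should dampen the electron demand of the alkene. The price of bringing two molecules together was expected to raise the free energy further. The forecaster assumed that the reaction would come out close to thermoneutral in free energy. It concluded that the transition state should therefore be central.

The drawn structures fix the bookkeeping. The reaction is `Cl[c:8]1o[cH:4][cH:7][cH:2]1.COC(=O)[C:6](F)=[CH2:3]>>COC(=O)[C@:6]1(F)[C@@H:4]2O[C@@:8](Cl)([CH:2]=[CH:7]2)[CH2:3]1`, and partner A is `Cl[c:8]1[cH:2][cH:7][cH:4]o1`, which bears C2, C4, C7 and C8, and partner B is `[CH2:3]=[C:6](F)C(=O)OC`, which bears C3 and C6. The chlorine stands on C8, next to the ring oxygen, and C4 is the carbon on the other side of that oxygen. In the alkene, C3 is the methylene end, while C6 carries the fluorine and the ester group. C8-C3 forms and C4-C6 forms. C2-C7 rises to a double bond, while C8-C2, C7-C4 and C3-C6 each drop to a single bond. The reacting atoms form a ring of six atoms at the transition state, which has the exo shape, with the ester carbonyl group s-cis to the reacting double bond beside it.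

Geometry comes next. The optimised saddle point has a single imaginary frequency of 537i cm-1, and along the path the bonds change in one stage. At the chlorine-bearing terminus the calculation finds C8-C3 measuring 1.98 Å at the transition state. The forecast of 2.08 Å for C8-C3 is 0.10 Å longer than the calculated value and counts as a hit. At the other terminus the same structure shows C4-C6 measuring 2.32 Å. On this second distance, the forecast of 2.48 Å for C4-C6 is 0.16 Å longer than the calculated value. The motion along the imaginary mode is shared between the two contacts: C8-C3 makes up 71% of the stretching of the two forming bonds in the imaginary mode, and C4-C6 makes up 29% of the stretching of the two forming bonds in the imaginary mode.

How far have the bonds come at this point? A convention is needed here: by bond order is meant the Wiberg bond order in the IAO basis, by charge the IAO charge, at B3LYP-D3(BJ)/def2-SVP. In these terms C8-C3 stands at 53% of its change in bond order at the transition state, and C4-C6 stands at 33% of its change in bond order. The four bonds of the old framework stand between their drawn orders, with C2-C7 with a bond order of 1.56 and C3-C6 with a bond order of 1.36. The calculation assigns a synchronicity of 0.77 at the transition state. On average the two forming bonds stand at 43% of their change in bond order at the transition state. As to the place of the saddle point along the path, the blind forecast that the transition state would be central holds: this is a central transition state.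

The energies remain. Their convention is stated once: what follows is free energy (low modes after Grimme, 1 M) at ωB97M-V/def2-TZVP on geometries from B3LYP-D3(BJ)/def2-SVP in the gas phase wherever nothing else is named, with each barrier counted from the separated molecules. The cost of reaching the saddle point can be split between the two molecules. The 21.7 kcal/mol of electronic energy to distort partner A, the 12.5 kcal/mol of electronic energy to distort partner B and the electronic interaction energy of -18.6 kcal/mol between them add up to the barrier of 15.6 kcal/mol in electronic energy above the separated molecules at B3LYP-D3(BJ)/def2-SVP in the gas phase. For the whole reaction the computed balance is a reaction energy of -1.4 kcal/mol in free energy (low modes after Grimme, 1 M) between the separate, relaxed molecules of the two sides at ωB97M-V/def2-TZVP//B3LYP-D3(BJ)/def2-SVP in the gas phase. The climb to the saddle point comes out as a barrier of 32.6 kcal/mol in free energy (low modes after Grimme, 1 M) above the separated molecules at ωB97M-V/def2-TZVP//B3LYP-D3(BJ)/def2-SVP in the gas phase. The blind forecast of 28.0 kcal/mol for the barrier in free energy (low modes after Grimme, 1 M) above the separated molecules at ωB97M-V/def2-TZVP//B3LYP-D3(BJ)/def2-SVP in the gas phase lies 4.6 kcal/mol under the calculated value.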